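How does chloroketene add to this aldehyde, and what separates the route to the cis lactone from the route to the trans lactone?

Start with what is drawn. The ketene is `O=[C:6]=[CH:5]Cl`: C5 carries the chlorine and one hydrogen and is double-bonded to C6, which carries the ketene oxygen. The aldehyde is `COC(=O)OC[CH:4]=[O:2]`: C4 carries one hydrogen, is double-bonded to O2, and has a methylene group as its other neighbour. That methylene group leads through an oxygen to a methyl carbonate. The chlorine thus sits directly on a reacting carbon, while the carbonate group stands one methylene group away from C4.

Now the bonds. Two bonds form, C5-C4 and C6-O2. C5-C6 drops to a single bond, and C4-O2 drops to a single bond. The chlorine stays on C5, and C4 keeps its hydrogen and its side chain. Each product holds a four-membered lactone ring. The list of changing bonds is the same on both paths. The fork lies in the name of the product: the cis lactone `COC(=O)OC[C@@H:4]1[O:2][C:6](=O)[C@@H:5]1Cl` or the trans lactone `COC(=O)OC[C@@H:4]1[O:2][C:6](=O)[C@H:5]1Cl`. The two differ in how the chlorine on C5 and the side chain on C4 stand to each other across the ring.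

What would one expect from the structures alone? The forecaster pictured the aldehyde side chain turned either toward the chlorine or away from it. It reasoned that the approach with the side chain clear of the ketene framework would lead to the cis lactone. The forecaster argued that the trans arrangement would force the side chain past the chlorine and the ketene carbonyl during closure, and that this would carry a penalty. It thought that a weak attraction between the chlorine lone pairs and the aldehyde carbon would help the cis approach. The forecaster expected that the cis lactone path would have the lower barrier.

In what follows, energies are given in electronic energy at ωB97M-V/def2-TZVP//B3LYP-D3(BJ)/def2-SVP in the gas phase, unless something else is named, and a barrier is counted from the separated molecules. Now the barriers: the blind forecast that the cis lactone path would have the lower barrier does not hold: the barrier in electronic energy above the separated molecules at ωB97M-V/def2-TZVP//B3LYP-D3(BJ)/def2-SVP in the gas phase on the cis lactone path, 17.5 kcal/mol, and that on the trans lactone path, 16.7 kcal/mol, are about the same. The barrier in electronic energy above the separated molecules at ωB97M-V/def2-TZVP//B3LYP-D3(BJ)/def2-SVP in the gas phase of the trans lactone path and that of the cis lactone path lie 0.8 kcal/mol apart, which counts as about the same. From the calculation's two barriers, the trans lactone path and the cis lactone path lie too close to name a winner.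

Next, look inside each transition state at the two bonds being made. The optimised structure on the cis lactone path has lengths of 2.19 Å for C5-C4 and 1.90 Å for C6-O2 at the transition state of the cis lactone path. The trans lactone path shows lengths of 2.26 Å for C5-C4 and 1.87 Å for C6-O2 at the transition state of the trans lactone path. Set side by side, C5-C4 at the transition state of the cis lactone path, 2.19 Å, is shorter than that bond at the transition state of the trans lactone path, 2.26 Å.

Lengths alone leave open how far the bonds have come, and for that we turn to bond orders. Here, by bond order is meant the Wiberg bond order in the IAO basis, at B3LYP-D3(BJ)/def2-SVP. With that measure in hand, the mean share of their change in bond order that the two forming bonds have made at the transition state of the cis lactone path, 33%, and that at the transition state of the trans lactone path, 33%, are about the same. In the calculation, the transition state is early in both paths.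

Do the two new bonds keep pace with each other? For the cis lactone, C5-C4 and C6-O2 are about equally far along at the transition state of the cis lactone path. Across the pair, the synchronicity at the transition state of the cis lactone path, 0.99, is larger than that at the transition state of the trans lactone path, 0.92.

Then come the products themselves. Computed from the relaxed structures, the reaction energy in electronic energy between the separate, relaxed molecules of the two sides at ωB97M-V/def2-TZVP//B3LYP-D3(BJ)/def2-SVP in the gas phase on the cis lactone path, -38.5 kcal/mol, and that on the trans lactone path, -39.2 kcal/mol, are about the same.

Last comes a second pair of barriers: the barrier in electronic energy above the separated molecules at B3LYP-D3(BJ)/def2-SVP in the gas phase on the cis lactone path, 13.1 kcal/mol, is higher than that on the trans lactone path, 11.8 kcal/mol.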